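`CC(=O)OC[n:5]1[n:2][n:3][c:6](-c2ccccc2)[n:1]1`

Trust the drawing and nothing else yet. A phenyl group sits on C6 and an acetoxymethyl group on N5. The tetrazole ring that holds them has five members, one carbon and four nitrogens. N1 stands between C6 and N5, while N2 and N3 make up the other side of the ring. The step as drawn is `CC(=O)OC[n:5]1[n:2][n:3][c:6](-c2ccccc2)[n:1]1>>CC(=O)OC[N-:5][N+:1]#[C:6]c1ccccc1.[N:2]#[N:3]`. The step drawn here, read from left to right, is a loss of dinitrogen from a 2,5-disubstituted tetrazole to a nitrile imine. Two ring bonds break, C6-N3 and N5-N2, and N2 with N3 leaves as dinitrogen. In the drawn nitrile imine, C6 and N1 are triply bonded and N5 carries the negative charge.

The forecaster reasoned that the phenyl group on C6 would conjugate with the developing triple bond and lower the barrier somewhat. It thought the acetoxymethyl group would count for little, with one methylene insulating it from N5. The barrier was thought to be typical of thermal nitrogen loss from azoles. The forecaster expected N5-N2 to stretch first because a nitrogen-nitrogen single bond should be weaker than a carbon-nitrogen bond. The transition state should sit midway because both bonds should be about equally broken there. The path should run in a single continuous stage without a hidden intermediate.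

Time to check the atoms. Unless something else is named, an energy here is an electronic energy at B3LYP-D3(BJ)/def2-SVP in the gas phase, and a barrier is counted from the minimum at the reactant end of the path. The bond orders are of Wiberg's kind, in the IAO basis and the charges are IAO charges. How long are C6-N3 and N5-N2 near the start of the stretch in which they change? 1% into the stretch of the path in which the bonds change, the electronic energy at B3LYP-D3(BJ)/def2-SVP in the gas phase stands at 8.6 kcal/mol above the minimum at the reactant end of the path; C6-N3 is 1.38 Å long (bond order 1.24), N5-N2 is 1.40 Å long (1.19).

Where along that stretch does each of these two bonds reach the midpoint of its change? N5-N2 reaches half of its change at 32% of the stretch of the path in which the bonds change, and C6-N3 reaches half of its change at 47% of that stretch. On the sequence of N5-N2 and C6-N3, the blind forecast that N5-N2 would change before C6-N3 along the path has the numbers leaning its way: they put N5-N2 ahead, though not by enough on every measure for a firm call. The forecast that the path would run in one stage holds: along the path the bonds change in one stage.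

And the transition state, where does it lie? The transition state lies at 54% of the stretch of the path in which the bonds change. The blind forecast that the transition state would be central does not hold: judged by how far the bond changes have come, the transition state is late.

How high does the path go at that point? The climb comes out as a barrier in electronic energy above the minimum at the reactant end of the path at B3LYP-D3(BJ)/def2-SVP in the gas phase that comes to 39.4 kcal/mol. Beside it stands a barrier in electronic energy above the minimum at the reactant end of the path at ωB97M-V/def2-TZVP//B3LYP-D3(BJ)/def2-SVP in the gas phase that comes to 46.3 kcal/mol. As for the height, the blind forecast of 40.0 kcal/mol for the barrier in electronic energy above the minimum at the reactant end of the path at B3LYP-D3(BJ)/def2-SVP in the gas phase was 0.6 kcal/mol too high, which counts as a hit.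

What is left of C6-N3 and N5-N2 further on? 75% into the stretch of the path in which the bonds change, the electronic energy at B3LYP-D3(BJ)/def2-SVP in the gas phase stands at 33.7 kcal/mol above the minimum at the reactant end of the path; C6-N3 is 2.15 Å long (bond order 0.19), N5-N2 is 2.33 Å long (0.16). The point at 75% of that stretch is not the path's end: its energy stands 15.7 kcal/mol above the minimum at the product end of the path. The calculation finds a reaction energy of 18.0 kcal/mol in electronic energy between the minima at the two ends of the path at B3LYP-D3(BJ)/def2-SVP in the gas phase.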